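The question is what the reacting atoms bear in the step `C=C(C)N=[C:5]=[O:2].N=[CH2:3]>>[H]/N=[CH:3]\[C:5](=N/C(=C)C)[OH:2]`, which bonds change between them, and what barrier the step carries. C5 is the central carbon of an isocyanate group: it has a double bond to O2 and a double bond to a nitrogen atom. That nitrogen carries an isopropenyl group, whose attached carbon bears a methyl group and a methylene end. C3 is the carbon of methanimine: it has a double bond to a nitrogen atom that carries one hydrogen, and it bears two hydrogens of its own, one of them H3. A class means here the same pattern of bonds that form, break or change their order, between the same elements; its members are steps of two public data sets, computed anew.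

Two bonds form and one breaks in this step, and a fourth bond changes its order. C3-H3 breaks, and H3 passes from carbon to oxygen, where O2-H3 forms. In the same step C5-C3 forms, which joins the carbon of the imine to the carbon of the isocyanate group. C5-O2 drops to a single bond. At the saddle point the reacting atoms C5, O2, H3 and C3 form a ring of four atoms. The two molecules become one, and every atom of both stays in it. The isopropenyl group carries no reacting atom, and it stands on its nitrogen on both sides of the arrow. New in the product are the C5-C3 bond and a hydroxyl group on C5, so that C5 now bears O2, C3 and its double bond to nitrogen, while C3 bears one hydrogen and its double bond to nitrogen.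

Geometries from B3LYP-D3(BJ)/def2-SVP; on them electronic energies in the gas phase, barriers from the separated molecules. Between B3LYP/def2-SVP and B3LYP-D3(BJ)/def2-SVP this step's barrier moves by -5.7 kcal/mol: from 76.0 kcal/mol to 70.3 kcal/mol. Of its class 89 steps are computed alike: for them that move has a median of -4.8 kcal/mol, and eight of ten lie between -6.6 kcal/mol and -3.8 kcal/mol: this step lies inside that span. For a next step of this class computed alike: add the class's median to the barrier at B3LYP/def2-SVP and allow for 1.8 kcal/mol: in eight of ten or more of these steps the sum lay that near the barrier at B3LYP-D3(BJ)/def2-SVP. On this step itself 76.0 kcal/mol with the median added gives 71.2 kcal/mol, 0.9 kcal/mol from the 70.3 kcal/mol at B3LYP-D3(BJ)/def2-SVP: within that allowance; without the median added the miss is 5.7 kcal/mol; this step is itself among the 89 steps counted.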